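What bonds change in this reaction, and what barrier does the calculation give for it?

Let us read the groups off the drawing: `[N-:6]=[N+:8]=[O:4].COC(OC)[C:3](C)=[CH2:2]>>COC(OC)[C@:3]1(C)[O:4][N:8]=[N:6][CH2:2]1`. As drawn, from left to right, this step is a 1,3-dipolar cycloaddition of nitrous oxide to an alkene.

Start with the alkene, `[CH2:2]=[C:3](C)C(OC)OC`. Its carbon C2 is a bare methylene end with two hydrogens. Its other carbon, C3, carries a methyl group and a dimethoxymethyl group, whose carbon holds two methoxy groups and one hydrogen. Nitrous oxide, `[N-:6]=[N+:8]=[O:4]`, is a chain of three atoms: N6 at one end with a formal negative charge, N8 in the middle with a formal positive charge, and O4 at the other end.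

Two bonds form in this step: O4-C3 joins the oxygen end to the substituted alkene carbon, and N6-C2 joins the nitrogen end to the methylene carbon. C3-C2 drops to a single bond, and O4-N8 drops to a single bond. The product, `COC(OC)[C@@]1(C)CN=NO1`, has a new five-membered ring, and neither nitrogen in it carries a formal charge.

Both barriers are electronic energies in the gas phase, counted from the separated molecules, on geometries from B3LYP-D3(BJ)/def2-SVP. +3.5 kcal/mol: by so much this step's barrier moves from B3LYP-D3(BJ)/def2-SVP, 21.4 kcal/mol, to B3LYP-D3(BJ)/def2-TZVP, 24.9 kcal/mol. The moves of 284 steps computed alike in its class have the median +3.4 kcal/mol; eight of ten are found in the span from +3.0 kcal/mol to +4.0 kcal/mol: this step lies inside that span. Take what B3LYP-D3(BJ)/def2-SVP gives for the barrier of a next step computed alike, add the class's median, and the result estimates the B3LYP-D3(BJ)/def2-TZVP barrier within an allowance of 0.6 kcal/mol: of the steps counted, eight of ten or more bear that out. If nothing is added, this step's barrier at B3LYP-D3(BJ)/def2-SVP is 3.5 kcal/mol off the one at B3LYP-D3(BJ)/def2-TZVP; after the median is added the sum, 24.8 kcal/mol, stands 0.1 kcal/mol away, within the allowance. This step belongs to the 284 steps counted.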